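The ring of atoms in which the bonds change has five members at the saddle point, and the reaction as drawn names them: `C=CC[N:6]=[N+:9]=[N-:4].C[C:1](C)=[CH2:7]>>C=CC[N:6]1[N:9]=[N:4][CH2:7][C:1]1(C)C`.

Which molecules bring these atoms? On the left stands `C=CC[N:6]=[N+:9]=[N-:4]`, allyl azide, a chain of three nitrogens, N6, N9 and N4. N6 is joined to the allyl group, N9 is drawn with the positive formal charge, and N4 with the negative one. Beside it stands `[CH2:7]=[C:1](C)C`, isobutene, whose double bond joins C1 and C7. On the right stands `C=CCN1N=NCC1(C)C`, a triazoline, one molecule made from the two.

The step drawn here, read from left to right, is a 1,3-dipolar cycloaddition of an azide to an alkene.

Which atoms become newly bonded? Two bonds form. N6-C1 forms between the end of the azide chain that carries the allyl group and the alkene carbon that carries two methyl groups. N4-C7 forms between the other end of the chain, which carries no group, and the methylene end of the alkene. The five atoms of the product ring, taken in turn, are N6, N9, N4, C7 and C1, and C1 is joined back to N6, so the ring closes.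

What becomes of the bonds already there? N6-N9 drops to a single bond. C1-C7 drops to a single bond. N9-N4 is drawn as a double bond on each side of the arrow, while N9 and N4 carry no formal charge in the product. No atom leaves: every atom on the left reappears on the right.

What sits on the reacting atoms and next to them? N6 carries the methylene carbon of the allyl group. The carbon-carbon double bond of that group stands outside the ring of reacting atoms and is drawn unchanged in the product. N9 and N4 carry no substituent at all. C1 carries its two methyl groups and no hydrogen, and C7 carries two hydrogens. In the product, N6 and C1, the two ring atoms that carry carbon groups, stand directly next to each other.

How far a bond has come means the share that it has made of its change in Wiberg bond order between the path's two ends; energies are electronic, at B3LYP-D3(BJ)/def2-SVP, in the gas phase, counted from the complex of the two partners. 19.6 kcal/mol is the barrier, -21.9 kcal/mol the reaction energy. The saddle point in numbers: N6-C1 2.20 Å (bond order 0.28) and N4-C7 2.11 Å (bond order 0.38).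

There the two forming bonds have come 34% of their way on the mean; in its class, 434 steps computed alike, the median is 35% and eight of ten lie between 26% and 39%: this step lies inside that span. Cut in two at their median reaction energy, -21.0 kcal/mol, these steps part so: the more downhill half has its saddle points at a median of 34%, the other half at 37%: in this class the bonds have come less far at the saddle points of the more downhill steps; this step is of the more downhill half. Three classes computed alike, in the order of their median reaction energies, each with that median and with the median of how far the bonds have come at its saddle points: a loss of carbon dioxide from a dioxazolone to an isocyanate (the Lossen type), 65 steps: -46.0 kcal/mol, 45%; this step's class, 434 steps: -21.0 kcal/mol, 35%; a [1,5]-sigmatropic hydrogen shift, 508 steps: -3.4 kcal/mol, 49%. On a next step of this step's class allow for 9 points to either side of the class's median: eight of ten or more of its steps lie within that; less far the more downhill that next step is.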